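Notes to self: groups on the reacting atoms, straight off the drawing. In `C[C:4](C)=[S+:6][O-:7]`, C4 carries two methyl groups and a double bond to S6, and S6 carries O7. S6 has the formal positive charge and O7 the formal negative one. In `COC(=O)[C:2](OC(C)=O)=[CH2:3]`, C2 has a double bond to C3 and also carries two groups: a methyl ester group, attached through its carbonyl carbon, and an acetoxy group, attached through its single-bonded oxygen. C3 carries two hydrogens, a plain methylene end. So both substituents of the alkene sit on C2, and the neighbouring carbon has none. The product as drawn is `COC(=O)[C@:2]1(OC(C)=O)[O:7][S:6][C:4](C)(C)[CH2:3]1`.

The step drawn here, read from left to right, is a 1,3-dipolar cycloaddition of a sulfine (a thiocarbonyl oxide) to an alkene.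

Now the bookkeeping. Two bonds form: C4-C3 and O7-C2. Matching the ends: the methylene carbon C3 joins C4, the carbon with the two methyl groups, and O7 joins C2, the carbon with the ester and acetoxy groups. C4-S6 drops to a single bond. C3-C2 drops to a single bond. S6-O7 is drawn single on both sides of the arrow. No bond is drawn as breaking, and every link in the two reactants survives in the product. The formal charges on S6 and O7 are gone from the drawn product.

Walking round the product: it contains a five-membered ring. The ring runs O7, S6, C4, C3, C2 and closes back on O7, with sulfur and oxygen as neighbours. C2 now has four different neighbours: O7, C3, the ester carbon and the acetoxy oxygen, and the drawing gives it a defined configuration. C4 holds on to its two methyl groups and is bonded to S6 and C3. C3 stays a methylene, now standing between C4 and C2. S6 has two neighbours, O7 and C4.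

One thing to keep from the geometry: at the saddle point the reacting atoms form a ring of five atoms, and the shape is endo, with the methyl ester's carbonyl group s-cis to the reacting C3-C2 double bond.

At B3LYP-D3(BJ)/def2-SVP in the gas phase: electronic energies, counted from the complex of the two partners; a bond's progress is the share made of its change in Wiberg bond order between the path's two ends. The barrier comes to 16.1 kcal/mol, the reaction energy to -27.5 kcal/mol. The saddle point in numbers: C4-C3 2.05 Å (bond order 0.48) and O7-C2 2.44 Å (bond order 0.18). At the saddle point the two forming bonds have come 34% of their way on the mean; its class, 299 steps computed alike, has a median of 37%, with eight of ten from 33% to 39%: this step lies at the lower edge of that span, within a point of its end. These steps split at their median reaction energy, -30.6 kcal/mol: the more downhill half has its saddle points at a median of 36%, the other half at 38%: in this class the bonds have come less far at the saddle points of the more downhill steps; this step is of the less downhill half. Beside two other classes computed alike, from the most downhill on, each with its median reaction energy and the median of how far the bonds have come at its saddle points: a 1,3-dipolar cycloaddition of an azomethine imine to an alkyne, 57 steps: -58.7 kcal/mol, 24%; this step's class, 299 steps: -30.6 kcal/mol, 37%; a four-electron ring opening of a 1-azetine, 284 steps: -6.2 kcal/mol, 46%. Eight of ten or more of the steps of this step's class keep within 4 points of its median; allow for as much on a next step of the class; less far the more downhill that next step is. The def2-SVP basis is too small for the bonds of oxidised sulfur. On the same geometries the more reliable ωB97M-V/def2-TZVP gives this step a barrier of 24.3 kcal/mol. At ωB97M-V/def2-TZVP the median reaction energy for this step's class would be about -27 kcal/mol in place of -30.6 kcal/mol.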